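`[CoH:3]<-1(<-[P:4](c2ccccc2)(c2ccccc2)c2ccccc2)(<-[C-:6]#[O+])(<-[CH:1](=[CH2:2]1)CN(CC=C)[C@H](CN1CC1)C(=O)N)<-[C-]#[O+]`

The allyl group, the aziridine ring and the primary amide stay untouched on both sides of this step, and they ride along on the chain from C1. I start by drawing it all: `[CoH:3]<-1(<-[P:4](c2ccccc2)(c2ccccc2)c2ccccc2)(<-[C-:6]#[O+])(<-[CH:1](=[CH2:2]1)CN(CC=C)[C@H](CN1CC1)C(=O)N)<-[C-]#[O+]>>[Co:3](<-[C-:6]#[O+])([C@H:1](CN(CC=C)[C@H](CN1CC1)C(=O)N)[CH3:2])(<-[C-]#[O+])<-[P:4](c1ccccc1)(c1ccccc1)c1ccccc1`. The step is a hydride shift from cobalt to the end carbon of a bound alkene. I look at the metal first. H3 sits on Co3, and the alkene C1-C2 sits side-on beside it. In the starting complex Co3 carries triphenylphosphine and two carbon monoxide ligands. In the end drawing C1 stays on Co3 as an alkyl carbon, and C2 has become a methyl end. I need numbers for this picture. The source of both geometries and energies is OrbMol v2, which is a neural network potential; OrbMol v2 was fitted to ωB97M-V/def2-TZVPD, and a small network taught at that level on similar steps corrected both geometries and energies. Now I list what the drawing leaves open. How does the alkene sit on the metal? The alkene starts lined up with the bond from Co3 to H3. How are the ligands placed around Co3? On Co3, P4 starts opposite H3, and at the end it still stands opposite H3. Does C2 leave the metal altogether? At the end H3 and C2 are held by Co3 in an agostic contact, which the drawing omits. Which spin state do I carry? All three points were calculated as singlets. Do other ligand arrangements enter my count? Forms with the ligands rearranged were not computed. Does the allyl group or the aziridine ring come into play? No other reactive group of the molecule was tried. Next I follow the moving atoms through the three points. C2-H3 forms, and Co3-H3 and Co3-C2 pass into an agostic contact. At the transition state C2-H3 is 1.62 Å, in the product form 1.23 Å. Co3-H3 is 1.47 Å in the reactant form, 1.49 Å at the saddle and 1.62 Å in the product form. Co3-C2 is 2.21 Å in the reactant form, 2.13 Å at the saddle point and 2.13 Å in the product form. I check the triangle of Co3, H3 and C2 at its key moment. The angle Co3-H3-C2 measures 86° in the transition structure. Then I watch the old alkene. C1-C2 goes from 1.36 Å in the reactant form to 1.40 Å in the transition structure and to 1.47 Å in the product form. Co3-C1 passes from 2.09 Å at the saddle to 1.98 Å in the product form. I turn to the spectator ligands, the phosphine and one carbonyl. Co3-P4 is 2.21 Å in the reactant form, 2.18 Å at the saddle and 2.15 Å in the product form. Co3-C6 is 1.77 Å in the reactant form, 1.79 Å at the saddle point and 1.82 Å in the product form. The shape is done, and I move to the energies. Gas-phase electronic energy is meant, measured from the starting minimum. The hydride shift has an activation barrier of 2.8 kcal/mol. A single initial conformer underlies the barrier. End minus start comes to -0.9 kcal/mol, and the two count as level. How far can I trust these energies? One barrier of the step, forward or back, is near the error of the method. Zero-point energy is missing from the electronic energies, and a hydrogen moves in this step. The drawing fixed which carbon ends on cobalt, and the calculation did not choose it.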